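`Fc1cccc([C:3]([C:9]2=[C:1]([CH3:7])CCC2)=[O:5])c1>>Fc1cccc(/[C:3](=[C:9]2\CCC[C:1]2=[CH2:7])[OH:5])c1`

`CC(C)C[C:3]([C:9]1=[C:1]([CH3:7])CCC1)=[O:5]>>CC(C)C/[C:3](=[C:9]1\CCC[C:1]1=[CH2:7])[OH:5]`

Taken from left to right as drawn, each of the two reactions is a [1,5] sigmatropic shift of hydrogen from a methyl group, cis to the carbonyl group, to the oxygen of an enone or enal, giving a dienol.

The 3-fluorophenyl member and the isobutyl member share a five-membered carbon ring in which C1 and C9 are neighbours, with the methyl carbon C7 on C1 and the carbonyl carbon C3 on C9. On the left-hand side of each reaction stands a ketone whose carbonyl group is attached to the ring double bond between C1 and C9, and H7 is one of the three hydrogens on C7. On the right-hand side stands a dienol: C7 is now a methylene end on the ring, C3 lies outside the ring, doubly bonded to it, and O5 is a hydroxy oxygen. The H7-O5 bond is new, and the H7-C7 bond is gone. C7-C1 rises to a double bond, and C9-C3 rises to a double bond. C1-C9 drops to a single bond, and C3-O5 drops to a single bond. The one group that is changed is the group on C3: in the 3-fluorophenyl member an aromatic ring bonded through a ring carbon, with fluorine at the meta position, and in the isobutyl member a branched chain bonded through its methylene carbon. On both sides of each reaction this group sits directly on C3, an atom of both C9-C3 and C3-O5. C7 and H7 stand further off, with C9 and C1 between C3 and C7.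

Which member has the lower, that is the more negative, reaction energy is said only for differences above 1.0 kcal/mol; the reaction energies compared are electronic ones, from the single level B3LYP-D3(BJ)/def2-SVP; for both members the reaction energy is taken between the reactant and the product, each at its lowest located minimum, right-hand side less left-hand side; the same structures, those optimised in the gas phase, are used in both media. For the reaction energy in the gas phase the calculation returns 12.1 kcal/mol for the 3-fluorophenyl member and 13.4 kcal/mol for the isobutyl member; the difference comes to 1.3 kcal/mol, and the lower value belongs to the 3-fluorophenyl member. The reaction energies in a conductor-like polarizable continuum model of acetonitrile are 13.3 kcal/mol (the 3-fluorophenyl member) and 14.3 kcal/mol (the isobutyl member); with a difference of 1.0 kcal/mol no lower member is named. Run the isobutyl member's reaction forwards and the 3-fluorophenyl member's backwards, on paper: the energy of that exchange is the isobutyl member's reaction energy less the 3-fluorophenyl member's. Putting the conductor-like model of acetonitrile in place of the gas phase shifts the 3-fluorophenyl member's reaction energy by +1.2 kcal/mol and the isobutyl member's by +0.9 kcal/mol: the difference goes from +1.3 kcal/mol to +1.0 kcal/mol, a change of 0.3 kcal/mol. For 148 counted pairs from 120 reactions of the class, a pair's difference changes by a median of 0.3 kcal/mol, against 1.1 kcal/mol for a reaction energy alone, both as sizes; in eight pairs out of ten the change is 0.7 kcal/mol or less; of 89 pairs with a lower member in the gas phase, that member is still the lower in the conductor-like model of acetonitrile in 85, the other one in none, and the call is too close in 4; this pair is one of the pairs counted for the class. For one more pair from the class, estimate the difference in the conductor-like model of acetonitrile by the one in the gas phase; eight times out of ten the two lie within 0.7 kcal/mol; the ranking is kept in 85 of 89 ranked pairs; one reaction energy alone shifts by 1.1 kcal/mol in the median, at least double the 0.3 kcal/mol of a difference; the accuracy of the continuum model is not what these counts test. The rule, applied to this pair, misses by 0.3 kcal/mol, within the 0.7 kcal/mol allowed; and a ranking is possible in the gas phase (the 3-fluorophenyl member lower) but not in the conductor-like model of acetonitrile.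

How often such an estimate holds was counted on some computed cases of the class; for further cases it may hold less often.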